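The bonds to be made in `C[C:7]#[N+:5][O-:8].CN(C)C(=O)[C:6]#[N:2]>>CN(C)C(=O)[c:6]1[o:8][n:5][c:7](C)[n:2]1` are C7-N2 and O8-C6, and no bond breaks outright. The step drawn here, read from left to right, is a 1,3-dipolar cycloaddition of a nitrile oxide to a nitrile. Partner A is `C[C:7]#[N+:5][O-:8]`, which bears N5, C7 and O8, and partner B is `CN(C)C(=O)[C:6]#[N:2]`, which bears N2 and C6. On the left, C7-N5 and N2-C6 are drawn as triple bonds. A methyl group stands on C7 and the dimethylamide group on C6. The product is a ring of five atoms. Three questions are open. Do the two new bonds change at one pace, or does one change ahead of the other? Where between reactants and product does the saddle point lie? What does each partner pay to reach it?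

The optimised saddle point has a forming ring of five atoms, with C7-N2 at 1.99 Å and O8-C6 at 2.23 Å at the transition state. The finished ring has C7-N2 at 1.38 Å at the product end of the path and O8-C6 at 1.34 Å. How far has each bond come? Here, charges are IAO charges and bond orders are Wiberg bond orders in the IAO basis, at B3LYP-D3(BJ)/def2-SVP. The bond order of C7-N2 at the transition state, 0.35, is larger than that of O8-C6, 0.22. C7-N2 has made 28% of its change in bond order at the transition state, and O8-C6 has made 19% of its change in bond order. The two bonds drawn as triple on the left carry a C7-N5 bond order of 2.11 and an N2-C6 bond order of 2.57. As for the sequence, along the path C7-N2 changes before O8-C6. Along the path the bonds change in one stage, and this is an early transition state.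

Now the energies: barriers are counted from the separated molecules; unless something else is named they are given in electronic energy, in the gas phase, at ωB97X-D/def2-TZVP//B3LYP-D3(BJ)/def2-SVP. What does bending each partner into shape cost? The electronic distortion energy of partner B at B3LYP-D3(BJ)/def2-SVP in the gas phase, 2.4 kcal/mol, is smaller than that of partner A, 22.7 kcal/mol. Against that cost stands an electronic interaction energy of -17.2 kcal/mol between the two distorted partners at the transition state at B3LYP-D3(BJ)/def2-SVP in the gas phase. Which pair of frontier orbitals lies closer? The gap from the HOMO of partner A to the LUMO of partner B at B3LYP-D3(BJ)/def2-SVP, 5.4 eV, is smaller than the gap from the HOMO of partner B to the LUMO of partner A at B3LYP-D3(BJ)/def2-SVP, 8.2 eV. How high is the barrier, and where does the step end? The calculation gives a barrier of 14.1 kcal/mol in electronic energy above the separated molecules at ωB97X-D/def2-TZVP//B3LYP-D3(BJ)/def2-SVP in the gas phase. For the whole step it gives a reaction energy in electronic energy between the separate, relaxed molecules of the two sides at ωB97X-D/def2-TZVP//B3LYP-D3(BJ)/def2-SVP in the gas phase that comes to -54.8 kcal/mol.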